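What the forecaster could see was the drawn reaction with the bonds that change; it could see no number of the calculation. The reaction as drawn is `COC(=O)[C:1]#[N+:3][S-:5].c1cc([C:4]2=[CH:8]CCC2)co1>>COC(=O)[C:1]1=[N:3][S:5][C@@:4]2(c3ccoc3)CCC[C@@H:8]12`.

The step drawn here, read from left to right, is a 1,3-dipolar cycloaddition of a nitrile sulfide to an alkene.

Partner A is `COC(=O)[C:1]#[N+:3][S-:5]`, which bears C1, N3 and S5, and partner B is `[CH:8]1=[C:4](c2ccoc2)CCC1`, which bears C4 and C8. Two bonds form, C1-C8 and S5-C4. The ester group sits on C1 and the furyl group on C4, while C8 carries a hydrogen. A five-membered ring with sulfur and nitrogen in it appears in the product.

Which end of partner A goes where, and how long should the forming bonds be? The forecaster reasoned that the ester group would make C1 the more electrophilic end of partner A. C1 should therefore seek C8, and sulfur should go to C4. The forecaster thought bond formation at C4 should lag since that carbon would be quaternary in the product. C1-C8 should be advanced at the transition state. S5-C4 should stay long because of the larger radius of sulfur and the delayed closure at C4.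

How high should the barrier be? The forecaster thought the orbital match between the reactive dipole and the furyl-bearing alkene would be good. It reasoned that pyramidalising C4 and twisting the furyl group would cost energy against this. The forecaster inferred a value for the barrier from that balance.

Where on the path should the transition state sit? The forecaster judged it central, with one bond part formed and the other only beginning.

Now the energies. What follows is electronic energy at ωB97M-V/def2-TZVP on geometries from B3LYP-D3(BJ)/def2-SVP in the gas phase wherever nothing else is named, with each barrier counted from the complex of the two partners. The step as a whole carries a -46.8 kcal/mol reaction energy in electronic energy between the minima at the two ends of the path at ωB97M-V/def2-TZVP//B3LYP-D3(BJ)/def2-SVP in the gas phase. The climb to the saddle point comes out as a barrier in electronic energy above the complex of the two partners at ωB97M-V/def2-TZVP//B3LYP-D3(BJ)/def2-SVP in the gas phase that comes to 15.3 kcal/mol. The blind forecast of 17.0 kcal/mol for the barrier in electronic energy above the complex of the two partners at ωB97M-V/def2-TZVP//B3LYP-D3(BJ)/def2-SVP in the gas phase was 1.7 kcal/mol too high, which counts as a hit.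

What does the saddle point look like? It has a single imaginary frequency of 303i cm-1. In the optimised structure the carbon-carbon contact shows C1-C8 measuring 2.20 Å at the transition state. The forecast of 2.15 Å for C1-C8 was 0.05 Å too short, which counts as a hit. The contact to sulfur shows S5-C4 measuring 3.09 Å. The forecast of 2.55 Å for S5-C4 was 0.54 Å too short. The closed ring has C1-C8 measuring 1.52 Å at the product end of the path and S5-C4 measuring 1.90 Å.

What does it cost to bring the partners into this shape? The electronic distortion energy of partner B at B3LYP-D3(BJ)/def2-SVP in the gas phase, 4.6 kcal/mol, is smaller than that of partner A, 11.6 kcal/mol. Against that cost stands an electronic interaction energy of -16.1 kcal/mol between the two distorted partners at the transition state at B3LYP-D3(BJ)/def2-SVP in the gas phase.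

What has happened to the electrons and the bonds by this point? Charges are IAO charges and bond orders are Wiberg bond orders in the IAO basis, at B3LYP-D3(BJ)/def2-SVP. Partner A has taken up 0.09 e of charge at the transition state, and partner B has given up 0.09 e of charge at the transition state. The new bonds appear as C1-C8 with a bond order of 0.29 at the transition state and S5-C4 with a bond order of 0.14. The bonds of the two partners stand at C1-N3 with a bond order of 2.10 and C8-C4 with a bond order of 1.54.

How far along the path does that place the structure? C1-C8 has made 29% of its change in bond order, and S5-C4 has made 16% of its change in bond order. The two forming bonds have made 23% of their change in bond order on average. The path runs in one stage, and along the path S5-C4 lags behind C1-C8. The blind forecast that the transition state would be central does not hold: the transition state is early.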